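Question: for the step `c1ccc([C:7]#[N+:1][S-:9])cc1.O=C[CH:6]=[CH2:3]>>O=C[C@@H:6]1[S:9][N:1]=[C:7](c2ccccc2)[CH2:3]1`, what barrier does each available level give, and how far does each number lie from that of the level at which the geometries were optimised?

Two bonds have to be made: C7-C3 forms and S9-C6 forms. No bond has to be broken outright. C3-C6 drops to a single bond, and C7-N1, drawn triple in the reactant, stands double in the product. The three-atom chain C7, N1, S9 carries a formal plus on N1 and a formal minus on S9, and the charges are gone from the drawn product. Its two ends, C7 and S9, are the atoms that take up the new bonds. C3 is the methylene end of the alkene, and C6 is the carbon that bears the aldehyde group. The product is a five-membered ring of S9, N1, C7, C3 and C6, with the phenyl group on C7 and the aldehyde group on C6. As drawn, from left to right, this step is a 1,3-dipolar cycloaddition of a nitrile sulfide to an alkene.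

The saddle point has the aldehyde's carbonyl group s-cis to the reacting C3-C6 double bond. It and the minima on both sides were optimised at B3LYP-D3(BJ)/def2-SVP, and every other level is a single point on those geometries. How high is the saddle point at the geometry's own level? What follows is electronic energy at B3LYP-D3(BJ)/def2-SVP in the gas phase, with each barrier counted from the separated molecules, wherever nothing else is named. The calculation assigns the step a barrier of 0.4 kcal/mol above the separated molecules, in electronic energy at B3LYP-D3(BJ)/def2-SVP in the gas phase. And what of the complex of the two partners as the starting point? There the step has a barrier of 10.0 kcal/mol above the complex of the two partners, in electronic energy at B3LYP-D3(BJ)/def2-SVP in the gas phase. Counted from the complex of the two partners the barrier in electronic energy at B3LYP-D3(BJ)/def2-SVP in the gas phase is 9.6 kcal/mol higher than counted from the separated molecules. The depth of the complex is no sharp number here: in a double-zeta basis close partners borrow each other's basis functions, and that lowers both the complex and the transition state by a few kcal/mol against the separated molecules.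

What do the single points give? The level that keeps the functional and changes the basis set assigns the step a barrier of 3.5 kcal/mol above the separated molecules, in electronic energy at B3LYP-D3(BJ)/def2-TZVP//B3LYP-D3(BJ)/def2-SVP in the gas phase. The level with a second functional and a third basis set assigns it a barrier of 6.1 kcal/mol above the separated molecules, in electronic energy at M06-2X/6-311+G(d,p)//B3LYP-D3(BJ)/def2-SVP in the gas phase.

Now the reaction energies, in the same order of levels. The geometry's own level gives a -43.1 kcal/mol reaction energy between the separate, relaxed molecules of the two sides, in electronic energy at B3LYP-D3(BJ)/def2-SVP in the gas phase. The first single point gives a -39.2 kcal/mol reaction energy between the separate, relaxed molecules of the two sides, in electronic energy at B3LYP-D3(BJ)/def2-TZVP//B3LYP-D3(BJ)/def2-SVP in the gas phase. The second single point gives a -45.8 kcal/mol reaction energy between the separate, relaxed molecules of the two sides, in electronic energy at M06-2X/6-311+G(d,p)//B3LYP-D3(BJ)/def2-SVP in the gas phase.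

How far, then, does each barrier lie from that of the geometry's own level? For the first single point, set against B3LYP-D3(BJ)/def2-SVP, B3LYP-D3(BJ)/def2-TZVP//B3LYP-D3(BJ)/def2-SVP raises the barrier, counted from the separated molecules, by 3.1 kcal/mol; both barriers are in electronic energy in the gas phase. For the second single point, set against B3LYP-D3(BJ)/def2-SVP, M06-2X/6-311+G(d,p)//B3LYP-D3(BJ)/def2-SVP raises the barrier, counted from the separated molecules, by 5.7 kcal/mol; both barriers are in electronic energy in the gas phase.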